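Student: When a paper quotes a barrier for this cycloaddition, how does that number differ from one level of theory to another?

Tutor: Begin with the two molecules as drawn. In `C[CH:4]=[N+:3]=[N-:7]` the carbon C4 bears a methyl group and is double-bonded to N3, which carries the formal positive charge; the terminal N7 carries the formal negative charge. In `CC/[CH:1]=[CH:6]/C=O` the double bond C1-C6 has an ethyl group on C1 and the aldehyde group on C6. The product `CC[C@H:1]1[C@@H:4](C)[N:3]=[N:7][C@@H:6]1C=O` holds all of these atoms in one ring. Reading from one side to the other, C4-C1 forms and N7-C6 forms. C4-N3 drops to a single bond, and C1-C6 drops to a single bond. At the saddle point the reacting atoms form a ring of five atoms, and the aldehyde's carbonyl group lies s-cis to the reacting double bond C1-C6.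

The saddle point and the minima on both sides were optimised at B3LYP-D3(BJ)/def2-SVP. Every other level enters as a single point on those structures. How high is the barrier, and what does each other level do to it? Before any energy, the convention: unless something else is named, an energy here is an electronic energy at B3LYP-D3(BJ)/def2-SVP in the gas phase, and a barrier is counted from the separated molecules.

Take the shifts in turn, starting from the geometry's own level. The nearest name comes at the start: in electronic energy in the gas phase, the change from B3LYP-D3(BJ)/def2-SVP to B3LYP/6-31G(d)//B3LYP-D3(BJ)/def2-SVP raises the barrier, counted from the separated molecules, by 7.0 kcal/mol. For the next name, in electronic energy in the gas phase, the change from B3LYP-D3(BJ)/def2-SVP to PBE0-D3(BJ)/def2-SVP//B3LYP-D3(BJ)/def2-SVP moves the barrier, counted from the separated molecules, by 0.6 kcal/mol, which counts as about the same. Then come two levels that share a name in front and differ in what stands behind it. With one of them, in electronic energy in the gas phase, the change from B3LYP-D3(BJ)/def2-SVP to M06-2X/6-311+G(d,p)//B3LYP-D3(BJ)/def2-SVP raises the barrier, counted from the separated molecules, by 2.5 kcal/mol. With the other, in electronic energy in the gas phase, the change from B3LYP-D3(BJ)/def2-SVP to M06-2X/def2-TZVP//B3LYP-D3(BJ)/def2-SVP raises the barrier, counted from the separated molecules, by 4.9 kcal/mol. One level is left, and there, in electronic energy in the gas phase, the change from B3LYP-D3(BJ)/def2-SVP to ωB97M-V/def2-TZVP//B3LYP-D3(BJ)/def2-SVP raises the barrier, counted from the separated molecules, by 3.8 kcal/mol.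

Now the barriers themselves, in the same order. The geometry's own level yields a 6.0 kcal/mol barrier in electronic energy above the separated molecules at B3LYP-D3(BJ)/def2-SVP in the gas phase. The single point next in line has a 13.0 kcal/mol barrier in electronic energy above the separated molecules at B3LYP/6-31G(d)//B3LYP-D3(BJ)/def2-SVP in the gas phase. After it stands a 5.4 kcal/mol barrier in electronic energy above the separated molecules at PBE0-D3(BJ)/def2-SVP//B3LYP-D3(BJ)/def2-SVP in the gas phase. The pair of related levels brings an 8.5 kcal/mol barrier in electronic energy above the separated molecules at M06-2X/6-311+G(d,p)//B3LYP-D3(BJ)/def2-SVP in the gas phase and a 10.9 kcal/mol barrier in electronic energy above the separated molecules at M06-2X/def2-TZVP//B3LYP-D3(BJ)/def2-SVP in the gas phase. The closing entry is a 9.8 kcal/mol barrier in electronic energy above the separated molecules at ωB97M-V/def2-TZVP//B3LYP-D3(BJ)/def2-SVP in the gas phase.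

What about the energy of the whole step, from the two separate molecules to the ring? The calculation finds a -28.8 kcal/mol reaction energy in electronic energy between the separate, relaxed molecules of the two sides at B3LYP-D3(BJ)/def2-SVP in the gas phase. Next in the order is a -24.1 kcal/mol reaction energy in electronic energy between the separate, relaxed molecules of the two sides at B3LYP/6-31G(d)//B3LYP-D3(BJ)/def2-SVP in the gas phase. Then comes a -36.7 kcal/mol reaction energy in electronic energy between the separate, relaxed molecules of the two sides at PBE0-D3(BJ)/def2-SVP//B3LYP-D3(BJ)/def2-SVP in the gas phase. The related pair has a -34.6 kcal/mol reaction energy in electronic energy between the separate, relaxed molecules of the two sides at M06-2X/6-311+G(d,p)//B3LYP-D3(BJ)/def2-SVP in the gas phase and a -31.4 kcal/mol reaction energy in electronic energy between the separate, relaxed molecules of the two sides at M06-2X/def2-TZVP//B3LYP-D3(BJ)/def2-SVP in the gas phase. At the end of the row stands a -35.2 kcal/mol reaction energy in electronic energy between the separate, relaxed molecules of the two sides at ωB97M-V/def2-TZVP//B3LYP-D3(BJ)/def2-SVP in the gas phase.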